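`c1cncc([C:2]2=[CH:8][CH:6]=[CH:1][C@@H:3]2[SiH3:7])c1`

The bonds at stake are Si7-C3 and Si7-C1, in the step drawn as `c1cncc([C:2]2=[CH:8][CH:6]=[CH:1][C@@H:3]2[SiH3:7])c1>>c1cncc([C:2]2=[CH:3][C@@H:1]([SiH3:7])[CH:6]=[CH:8]2)c1`. Si7-C3 breaks, and Si7-C1 forms. As drawn, from left to right, this step is a [1,5]-sigmatropic shift of a silyl group around a cyclopentadiene ring.

What does the drawing itself demand? In the five-membered ring, C3 carries the silyl group and is bonded to C1 and C2, and C2 carries the pyridine ring. C3-C2 rises to a double bond, and C6-C8 rises to a double bond. C1-C6 drops to a single bond, and C8-C2 drops to a single bond. C1 is a direct ring neighbour of C3, the carbon that silicon leaves.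

What has to be known next? First, the distances. The path runs between an Si7-C3 distance of 1.92 Å at the reactant end of the path and an Si7-C1 distance of 1.92 Å at the product end of the path. How far does silicon stand from each carbon at the saddle point? The optimised structure has Si7-C1 at 2.14 Å and Si7-C3 at 2.16 Å at the transition state.

Distances alone leave the progress of each bond open, and that needs a measure. Bond orders are Wiberg bond orders in the IAO basis and charges are IAO charges, at B3LYP-D3(BJ)/def2-SVP. The saddle point carries an Si7-C1 bond order of 0.44 at the transition state and an Si7-C3 bond order of 0.42. Si7-C1 has covered 52% of the way to its product bond order, and Si7-C3 has covered 51% of the way to its product bond order.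

And the ring around C2, the carbon with the pyridine ring? Here the calculation finds a C3-C2 bond order of 1.30 and a C8-C2 bond order of 1.37.

Where does this structure lie between reactant and product? The saddle point is central, and the path has a single stage.

What remains is the cost of the passage, and where it ends. Unless something else is named, an energy here is a free energy (harmonic, 1 atm) at ωB97M-V/def2-TZVP on geometries from B3LYP-D3(BJ)/def2-SVP in the gas phase, and a barrier is counted from the reactant at its lowest located minimum. The climb comes out as a 12.7 kcal/mol barrier in free energy (harmonic, 1 atm) above the reactant at its lowest located minimum at ωB97M-V/def2-TZVP//B3LYP-D3(BJ)/def2-SVP in the gas phase. How do the two ends of the step compare? The calculation places them at a reaction energy of 0.1 kcal/mol in free energy (harmonic, 1 atm) between the reactant and the product, each at its lowest located minimum at ωB97M-V/def2-TZVP//B3LYP-D3(BJ)/def2-SVP in the gas phase.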